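`C[C@@H:4]1[CH:2]=[C:7](Br)[CH2:8][C:6](=O)[O:9]1>>C/[CH:4]=[CH:2]/[C:7](Br)=[CH2:8].O=[C:6]=[O:9]`

`C[C@H:4]1[CH:2]=[C:7](c2ccc(C(F)(F)F)cc2)[CH2:8][C:6](=O)[O:9]1>>C/[CH:4]=[CH:2]/[C:7](c1ccc(C(F)(F)F)cc1)=[CH2:8].O=[C:6]=[O:9]`

Read from left to right, both reactions drawn here are of one class: each is a retro-hetero-Diels-Alder loss of carbon dioxide from a 3,6-dihydro-2-pyranone to a diene.

The two structures differ in the group on C7: the bromo member carries a bromine atom there, and the 4-(trifluoromethyl)phenyl member carries a 4-(trifluoromethyl)phenyl group, joined to C7 through a carbon of its benzene ring. Each reactant is a cyclic ester with six ring atoms. In both members, O9 is bonded to C4, which bears a methyl group and a hydrogen. C4 is bonded to C2, a double bond joins C2 to C7, and C7 is bonded to the methylene carbon C8. C8 is bonded to the carbonyl carbon C6, and C6 is bonded to O9, which closes the ring. No new bond forms in either reaction; C8-C6 and C4-O9 break. C7-C2 drops to a single bond. C8-C7 rises to a double bond, C2-C4 rises to a double bond, and O9-C6 rises to a double bond. C7, the atom that bears the changed group, belongs to neither breaking bond; it is directly bonded to C8, one end of the breaking bond C8-C6. Two products leave each reaction. One is carbon dioxide, built from C6, its carbonyl oxygen and O9. The other is a diene with the chain C8, C7, C2, C4, which keeps the methyl group on C4 and the varied group on C7.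

Which barrier is the lower is said only for gaps over 1.0 kcal/mol; a barrier means, for both members, the height above the reactant at its lowest located minimum; all barriers here come from one level, B3LYP-D3(BJ)/def2-SVP, in the gas phase; one set of geometries, from B3LYP-D3(BJ)/def2-SVP, serves both kinds of energy, and the harmonic frequencies come from there too; for the free energies every molecule counts as an ideal gas at 1 atm and 298.15 K. The barriers in electronic energy are 35.2 kcal/mol for the bromo member and 32.7 kcal/mol for the 4-(trifluoromethyl)phenyl member; between the two lies a gap of 2.5 kcal/mol, the 4-(trifluoromethyl)phenyl member being the lower. In free energy the calculation gives 32.9 kcal/mol for the bromo member and 30.6 kcal/mol for the 4-(trifluoromethyl)phenyl member: the two lie 2.3 kcal/mol apart, and the 4-(trifluoromethyl)phenyl member has the lower barrier. Going from electronic energy to free energy, the barrier of the bromo member moves by -2.3 kcal/mol, that of the 4-(trifluoromethyl)phenyl member by -2.1 kcal/mol; the gap between the two, counted as the 4-(trifluoromethyl)phenyl member's barrier less the bromo member's, changes from -2.5 kcal/mol to -2.3 kcal/mol, by 0.2 kcal/mol. With 387 pairs of 306 reactions of this class counted, barriers move by 2.1 kcal/mol in the median, gaps by 0.5 kcal/mol, each taken without its sign; in eight of ten pairs the gap moves by 1.1 kcal/mol at most; of the 267 pairs whose gap is called in electronic energy, the order is kept in free energy by 242, turned round by 1 and too close to call for 24; the count holds this pair too. For a further pair of this class, the gap in free energy is estimated as the gap in electronic energy, plus or minus 1.1 kcal/mol in eight cases of ten; the barriers themselves move at least twice as far: 2.1 kcal/mol in the median against 0.5 kcal/mol; how true the harmonic treatment is lies outside these numbers. With 0.2 kcal/mol, the move of this pair's gap lies within the 1.1 kcal/mol that eight of ten keep; the order of the two holds, with the 4-(trifluoromethyl)phenyl member the lower in electronic energy as in free energy.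

How often such an estimate holds was counted on some computed cases of the class; for further cases it may hold less often.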